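As drawn, the step is `N[C:4](=[O:6])[C:9](O)=[C:3](O)O>>N[C:4]1=[C:9](O)[C:3](O)(O)[O:6]1`: an amino group and the carbonyl oxygen O6 sit on C4, one hydroxyl group sits on the neighbouring C9, and two hydroxyl groups sit on C3 at the end of the chain.

What changes in this step is this: a carbon-oxygen bond forms, a carbon-carbon single bond becomes a double bond, a carbon-carbon double bond becomes a single bond and a carbon-oxygen double bond becomes a single bond; the class of this step holds steps that start from one molecule, taken from a public data set and computed anew, that share one pattern of such changes with it. The class takes in which changing bonds share an atom and leaves out all else in a structure; in size the members go up to 9 non-hydrogen atoms.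

The reactant is an open chain of three carbons with no ring and no formal charge. One end, C4, is the carbon of a primary amide. The other two carbons, C9 and C3, form an alkene that bears three hydroxyl groups and joins the amide carbon through C9. The carbonyl oxygen O6 and the alkene end C3 stand three bonds apart along the chain, so a bond between them closes a ring. The new bond C3-O6 forms. C3-C9 drops to a single bond, C9-C4 rises to a double bond, and C4-O6 drops to a single bond. At the saddle point the reacting atoms form a ring of four atoms. What is new in the product `N[C:4]1=[C:9](O)[C:3](O)(O)[O:6]1` is a four-membered ring with O6 as its one oxygen: C3 now bears two hydroxyl groups and two ring bonds, and the double bond of the ring carries a hydroxyl group on C9 and the amino group on C4.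

Both barriers are electronic energies in the gas phase, counted from the minimum at the reactant end of the path, on geometries from B3LYP-D3(BJ)/def2-SVP. 59.0 kcal/mol at B3LYP/def2-SVP, 59.3 kcal/mol at B3LYP-D3(BJ)/def2-SVP: this step's barrier moves by +0.3 kcal/mol between the two. Over 123 steps of the class, computed alike, that change has a median of +0.3 kcal/mol; its middle eight tenths run from -0.2 kcal/mol to +0.7 kcal/mol: this step lies inside that span. The class's median move is small, +0.3 kcal/mol, so it is the allowance that counts; the barrier at B3LYP-D3(BJ)/def2-SVP of a next step computed alike is estimated by its barrier at B3LYP/def2-SVP with the class's median added, give or take 0.5 kcal/mol: the sum lay that near in eight of ten or more of the steps counted. This step's own barriers, 59.0 kcal/mol at B3LYP/def2-SVP and 59.3 kcal/mol at B3LYP-D3(BJ)/def2-SVP, differ by 0.3 kcal/mol; adding the median gives 59.3 kcal/mol and leaves 0.0 kcal/mol: within the allowance. This step is one of the 123 steps counted.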